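`O[CH:7]1[NH:5][O:3][CH2:8][CH:9]1O`

Student: If I see only the drawn structures, how high a barrier and what kind of transition state go with this ring opening?

Tutor: Let me start where a forecaster started who had nothing but the structures. On seeing them, the forecaster thought of a ring that falls apart into two fragments in a single act. The forecaster reasoned that such an opening should be costly, because two sigma bonds would have to be given up before the new pi systems could pay anything back. Next came the substituents. The forecaster argued that the lone pair of the hydroxyl oxygen on C7 would push electron density toward C7 as the ring carbon-carbon bond stretched, so that this cleavage should be assisted. On those grounds it expected C7-C9 to be the longer of the two breaking bonds at the saddle point, and it expected C8-O3 to be the less stretched one. The forecaster reasoned further that one fragment would carry separated charges with no medium around it, so the products should lie above the reactant. From that the forecaster concluded that the barrier should be high and that the transition state should come late.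

Now look at the structures yourself. The reactant is `O[CH:7]1[NH:5][O:3][CH2:8][CH:9]1O`, a five-membered ring made of C7, N5, O3, C8 and C9, with one hydroxyl group on C7 and another on C9. The whole step is `O[CH:7]1[NH:5][O:3][CH2:8][CH:9]1O>>[H]/[O+]=[CH:7]\[NH:5][O-:3].O[CH:9]=[CH2:8]`. Two ring bonds go: C8-O3 breaks and C7-C9 breaks. What remains is `[H]/[O+]=[CH:7]\[NH:5][O-:3]`, which keeps C7, N5 and O3, and `O[CH:9]=[CH2:8]`, which keeps C9 and C8. As drawn, C9-C8 rises to a double bond, and so does the bond from C7 to its hydroxyl oxygen. The reacting atoms form a ring of five atoms at the saddle point, and the path runs in one stage.

Geometry comes next, one bond at a time. The optimised reactant has C8-O3 at 1.42 Å at the reactant end of the path, and the saddle point has C8-O3 at 2.11 Å at the transition state. On this carbon-oxygen distance, the forecast of 2.00 Å for C8-O3 was 0.11 Å too short, which counts as a hit. The carbon-carbon bond starts with C7-C9 at 1.58 Å at the reactant end of the path, and the stretch brings C7-C9 at 2.16 Å at the transition state. The forecast of 2.30 Å for C7-C9 was 0.14 Å too long, which counts as a hit.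

How far have the bonds come by then? A word on definitions: charges are IAO charges and bond orders are Wiberg bond orders in the IAO basis, at B3LYP-D3(BJ)/def2-SVP. For the two breaking bonds, the bond order of C8-O3 at the transition state, 0.37, and that of C7-C9, 0.38, are about the same. Counted as progress, C8-O3 stands at 61% of its change in bond order at the transition state, and C7-C9 stands at 59% of its change in bond order. The remaining ring bonds respond as well: the calculation finds a C9-C8 bond order of 1.47 and a C7-N5 bond order of 1.28. The same analysis yields a synchronicity of 0.98 at the transition state. Averaged, on average the two breaking bonds stand at 60% of their change in bond order at the transition state. As for where the saddle point lies along the path, the blind forecast that the transition state would be late holds: the saddle point is late.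

Only the energies remain, and they need a convention: what follows is electronic energy at ωB97M-V/def2-TZVP on geometries from B3LYP-D3(BJ)/def2-SVP in the gas phase wherever nothing else is named, with each barrier counted from the minimum at the reactant end of the path. The two ends of the path are separated by a reaction energy in electronic energy between the minima at the two ends of the path at ωB97M-V/def2-TZVP//B3LYP-D3(BJ)/def2-SVP in the gas phase that comes to 22.4 kcal/mol. For the climb itself you can see how it depends on the method, keeping the structures of the saddle point and of the minima on both sides as B3LYP-D3(BJ)/def2-SVP gave them, the barrier in electronic energy above the minimum at the reactant end of the path in the gas phase is 40.4 kcal/mol at B3LYP-D3(BJ)/def2-SVP, 51.1 kcal/mol at M06-2X/def2-TZVP and 51.0 kcal/mol at ωB97M-V/def2-TZVP. Against the last of these values, the blind forecast of 42.0 kcal/mol for the barrier in electronic energy above the minimum at the reactant end of the path at ωB97M-V/def2-TZVP//B3LYP-D3(BJ)/def2-SVP in the gas phase was 9.0 kcal/mol too low.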